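Student: How high is the barrier when isoprene adds to acrolein, and what exactly does that number refer to?

Start with the drawn structures. The diene `[CH2:3]=[CH:1][C:9](=[CH2:4])C` carries a methyl group on C9, an inner carbon; its ends are the methylene carbons C3 and C4. In `[CH2:6]=[CH:5]C=O` the aldehyde group sits on C5, and C6 is a plain methylene end. The bonds C3-C5 and C4-C6 form. C3-C1, C9-C4 and C5-C6 each drop to a single bond, while C1-C9 rises to a double bond. The product `CC1=CC[C@@H](C=O)CC1` is a cyclohexene with the methyl group on the ring double bond and the aldehyde group on a saturated ring carbon. At the saddle point the reacting atoms form a ring of six atoms, in the exo shape, with the aldehyde's carbonyl group s-cis to the reacting C5-C6 double bond.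

A forecaster who saw only the structures reasoned that the aldehyde group activates the alkene partner and that the methyl group enriches the diene somewhat. It reasoned that the climb for such a cycloaddition should therefore stay moderate. For the reaction energy the forecaster argued that pi bonds are traded for sigma bonds, which should release a good deal of energy. It thought that the lost conjugation of the diene and of the enal would trim that release somewhat.

Now a number needs its convention: energies are given in electronic energy at ωB97M-V/def2-TZVP//B3LYP-D3(BJ)/def2-SVP in the gas phase, unless something else is named, and a barrier is counted from the separated molecules. On the climb itself, the blind forecast of 18.0 kcal/mol for the barrier in electronic energy above the separated molecules at ωB97M-V/def2-TZVP//B3LYP-D3(BJ)/def2-SVP in the gas phase is exactly the calculated value and counts as a hit. Across the whole step, the blind forecast of -38.0 kcal/mol for the reaction energy in electronic energy between the separate, relaxed molecules of the two sides at ωB97M-V/def2-TZVP//B3LYP-D3(BJ)/def2-SVP in the gas phase lies 7.3 kcal/mol over the calculated value.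

The same saddle point carries other numbers as well. Side by side, with the saddle point and the minima on both sides kept as optimised at B3LYP-D3(BJ)/def2-SVP, the barrier in electronic energy above the separated molecules in the gas phase comes to 10.5 kcal/mol at B3LYP-D3(BJ)/def2-SVP, 13.4 kcal/mol at M06-2X/6-31G(d), 8.4 kcal/mol at PBE0-D3(BJ)/def2-SVP, 11.1 kcal/mol at PBE0-D3(BJ)/def2-TZVP and 18.0 kcal/mol at ωB97M-V/def2-TZVP. Each can be set against the level of the geometry. In electronic energy in the gas phase, the change from B3LYP-D3(BJ)/def2-SVP to M06-2X/6-31G(d)//B3LYP-D3(BJ)/def2-SVP raises the barrier, counted from the separated molecules, by 2.9 kcal/mol. In electronic energy in the gas phase, the change from B3LYP-D3(BJ)/def2-SVP to PBE0-D3(BJ)/def2-SVP//B3LYP-D3(BJ)/def2-SVP lowers the barrier, counted from the separated molecules, by 2.1 kcal/mol. With the triple-zeta basis on that functional, in electronic energy in the gas phase, the change from B3LYP-D3(BJ)/def2-SVP to PBE0-D3(BJ)/def2-TZVP//B3LYP-D3(BJ)/def2-SVP moves the barrier, counted from the separated molecules, by 0.6 kcal/mol, which counts as about the same.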